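Look at the reacting atoms here and at what sits on them: `C[Se@:2](=[O:5])[C:4](C)(CCC(F)F)[CH3:7]>>C[Se:2][OH:5].C[C:4](CCC(F)F)=[CH2:7]`. The step drawn here, read from left to right, is a selenoxide syn elimination. What does Se2 carry in the reactant? You see a methyl group, O5 on a double bond, and C4, and the selenium is drawn as a stereocentre. And C4? It is a carbon with no hydrogen on it: besides Se2 it bears one plain methyl group, the methyl carbon C7, and a chain of two methylene units ending in a difluoromethyl group. Where does H7 start? It is one of the three hydrogens on C7. Which bonds change? H7-C7 breaks, C4-Se2 breaks, and H7-O5 forms: two bonds break and one forms, and one molecule becomes two. What is new on the right? O5 now bears the former H7 and stands on selenium through a single bond, and C7 is a methylene end, with C7-C4 risen to a double bond. Counted from the reactant at its lowest located minimum: electronic energies, gas phase, geometries from B3LYP-D3(BJ)/def2-SVP throughout. 17.9 kcal/mol at B3LYP-D3(BJ)/def2-SVP, 19.1 kcal/mol at B3LYP-D3(BJ)/def2-TZVP: this step's barrier moves by +1.2 kcal/mol between the two. In its class the 151 steps computed alike have a median move of +2.6 kcal/mol; between +1.6 kcal/mol and +3.2 kcal/mol fall eight of ten moves: this step lies under the lower end of that span. For a next step computed alike expect the barrier at B3LYP-D3(BJ)/def2-TZVP within 1.0 kcal/mol of its barrier at B3LYP-D3(BJ)/def2-SVP plus the class's median: for eight of ten or more of the counted steps the allowance was enough. Taken as it is, this step's barrier at B3LYP-D3(BJ)/def2-SVP misses the one at B3LYP-D3(BJ)/def2-TZVP by 1.2 kcal/mol; with the median added the sum reads 20.5 kcal/mol and misses by 1.4 kcal/mol: outside the allowance; for this one step adding the median widens the miss. None of the 151 steps counted is this step.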